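A first glance at `[H]/N=N\[C:7](C[CH2:8][C:2](C)(C)[CH3:1])=[O:6]>>C[C:2](C)=[CH2:1].[H]/N=N\[C:7]1([OH:6])C[CH2:8]1` would bring to mind a cyclic transfer of the retro-ene type, turned around to build a ring. The step involves six reacting atoms: H1, C1, C2, C8, C7 and O6. In the reactant, C1 is a methyl carbon on C2, which also carries two further methyl groups, and a chain of two methylene carbons, one of them C8, links C2 to the carbonyl carbon C7. Two bonds form, C8-C7 and O6-H1, and two break, C2-C8 and C1-H1. The new bond C8-C7 closes a three-membered ring with the methylene carbon between C7 and C8. C2-C1 rises to a double bond in the released alkene, and C7-O6 drops to a single bond, which leaves a hydroxyl group on C7.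

The forecaster reasoned that the saddle point must hold the six-membered transfer array and the nascent ring at once. It argued that the step trades a carbonyl double bond for a ring and a carbon-oxygen single bond. The forecaster concluded that both demands should be paid for in the barrier. The forecaster inferred that such a step should have a late transition state, with H1 largely on O6 and C2-C8 essentially broken. C8-C7 was expected to stay clearly longer than a ring bond, with closure at an acute angle. O6-H1 was expected to be stretched only moderately, close to a normal hydroxyl bond.

The calculation now takes over, and its energies need a convention: unless something else is named, an energy here is an electronic energy at M06-2X/def2-TZVP on geometries from B3LYP-D3(BJ)/def2-SVP in the gas phase, and a barrier is counted from the minimum at the reactant end of the path. On the geometries optimised at B3LYP-D3(BJ)/def2-SVP, the saddle point's and those of the minima on both sides, the barrier in electronic energy above the minimum at the reactant end of the path in the gas phase comes to 76.8 kcal/mol at B3LYP-D3(BJ)/def2-SVP, 85.1 kcal/mol at ωB97M-V/def2-TZVP and 82.5 kcal/mol at M06-2X/def2-TZVP. The blind forecast of 68.0 kcal/mol for the barrier in electronic energy above the minimum at the reactant end of the path at M06-2X/def2-TZVP//B3LYP-D3(BJ)/def2-SVP in the gas phase was 14.5 kcal/mol too low. Between the two ends of the path lies a reaction energy in electronic energy between the minima at the two ends of the path at M06-2X/def2-TZVP//B3LYP-D3(BJ)/def2-SVP in the gas phase that comes to 31.7 kcal/mol.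

The geometry comes next, beginning with the new ring bond. The finished ring has C8-C7 measuring 1.51 Å at the product end of the path, and the optimised saddle point has C8-C7 measuring 1.83 Å at the transition state. The forecast of 2.05 Å for C8-C7 was 0.22 Å too long. The hydroxyl bond of the product has O6-H1 measuring 0.98 Å at the product end of the path, and the saddle point has O6-H1 measuring 1.54 Å at the transition state. The forecast of 1.25 Å for O6-H1 was 0.29 Å too short. The two bonds that break start from C2-C8 measuring 1.55 Å at the reactant end of the path and C1-H1 measuring 1.10 Å. The saddle point has C2-C8 measuring 2.56 Å at the transition state and C1-H1 measuring 1.18 Å.

This structure has a single imaginary frequency of 481i cm-1. In that mode, O6-H1 makes up 48% of the stretching of the four forming and breaking bonds in the imaginary mode, and C8-C7 makes up 29% of the stretching of the four forming and breaking bonds in the imaginary mode. For the two breaking bonds, C1-H1 makes up 13% of the stretching of the four forming and breaking bonds in the imaginary mode, and C2-C8 makes up 11% of the stretching of the four forming and breaking bonds in the imaginary mode.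

The electrons are counted as well: by bond order is meant the Wiberg bond order in the IAO basis, by charge the IAO charge, at B3LYP-D3(BJ)/def2-SVP. The bond order of C8-C7 at the transition state, 0.52, is larger than that of O6-H1, 0.19, and the bond order of C1-H1 at the transition state, 0.70, is larger than that of C2-C8, 0.28. The alkene bond and the carbonyl bond appear at the saddle point as C2-C1 with a bond order of 1.22 at the transition state and C7-O6 with a bond order of 1.41. Across the carbonyl group the reactant has O6 with a charge of -0.38 e at the reactant end of the path and C7 with a charge of 0.42 e. The saddle point has O6 with a charge of -0.50 e at the transition state and C7 with a charge of 0.33 e.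

Progress puts the four bonds on one scale. C8-C7 has made 56% of its change in bond order, and O6-H1 has made 24% of its change in bond order. C2-C8 has made 71% of its change in bond order, and C1-H1 has made 29% of its change in bond order. The four forming and breaking bonds have made 45% of their change in bond order on average. The migrating hydrogen has its own account: C1-H1 and O6-H1 are about equally far along at the transition state, and along the path C1-H1 and O6-H1 change together. Along the path O6-H1 lags behind C2-C8, and along the path C1-H1 lags behind C2-C8. The path runs in one stage, with a synchronicity of 0.73 at the transition state. That leaves the position of the saddle point along the path: the blind forecast that the transition state would be late does not hold: the saddle point is central.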